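`[N-:7]=[N+:5]=[O:2].COC(OC)[C:6]#[CH:8]`

Two bonds have to be made in this step, O2-C6 and N7-C8, and the whole change is drawn in one line: `[N-:7]=[N+:5]=[O:2].COC(OC)[C:6]#[CH:8]>>COC(OC)[c:6]1[o:2][n:5][n:7][cH:8]1`. No pair of atoms joined on the left comes apart on the right. Nitrous oxide, `[N-:7]=[N+:5]=[O:2]`, is a chain of three atoms, N7, N5 and O2, with N5 in the middle, the positive charge on N5 and the negative charge on N7 as drawn. The alkyne `[CH:8]#[C:6]C(OC)OC` has two carbons joined by a triple bond: C8 carries the hydrogen, and C6 carries the carbon with the two methoxy groups. The two ends of the chain go to the two alkyne carbons: O2 goes to C6, and N7 goes to C8. Each of the four atoms O2, C6, N7 and C8 picks up a new partner. The product `COC(OC)[c:6]1[cH:8][n:7][n:5][o:2]1` carries a five-membered ring. Going round that ring from O2, the atoms are N5, N7, C8 and C6, and C6 closes back onto O2. The old links C6-C8, O2-N5 and N5-N7 all become sides of that ring. The carbon with the two methoxy groups stays attached to C6, and the hydrogen stays on C8.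

The step drawn here, read from left to right, is a 1,3-dipolar cycloaddition of nitrous oxide to an alkyne.

For everything that comes next, the level is B3LYP-D3(BJ)/def2-SVP in the gas phase, the energies are given in electronic energy and a barrier is counted from the complex of the two partners, unless something else is named. Throughout, the bond orders are of Wiberg's kind, in the IAO basis.

Where do O2, C6, N7 and C8 stand near the start of the stretch in which the bonds change? Once 3% of the stretch of the path in which the bonds change lies behind, the electronic energy at B3LYP-D3(BJ)/def2-SVP in the gas phase has come to 18.4 kcal/mol above the complex of the two partners; O2-C6 measures 2.40 Å (bond order 0.07), N7-C8 measures 2.37 Å (0.08).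

Where does the top of the path lie? The transition state is reached at 33% of the stretch of the path in which the bonds change.

How high is that top? The calculation gives a barrier of 28.0 kcal/mol at B3LYP-D3(BJ)/def2-SVP in the gas phase, in electronic energy, above the complex of the two partners, set beside a barrier of 31.9 kcal/mol at ωB97M-V/def2-TZVP//B3LYP-D3(BJ)/def2-SVP in the gas phase, in electronic energy, above the complex of the two partners.

Is that transition state early or late? Early or late is judged here by the bond orders: on average the two forming bonds have come 27% of their way at the transition state (early under 40%, late over 60%), which makes it early; the place on the way, in per cent of the stretch, is a second measure.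

The path has a single stage.

Now look again at the gaps O2-C6 and N7-C8: once 99% of the stretch of the path in which the bonds change lies behind, the electronic energy at B3LYP-D3(BJ)/def2-SVP in the gas phase has come to 32.0 kcal/mol below the complex of the two partners; O2-C6 measures 1.40 Å (bond order 1.10), N7-C8 measures 1.40 Å (1.23).

From the point at 99% of that stretch the energy has 8.6 kcal/mol yet to fall to the minimum at the product end of the path. The step has a -40.6 kcal/mol reaction energy at B3LYP-D3(BJ)/def2-SVP in the gas phase, in electronic energy, between the minima at the two ends of the path.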